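`C[C@@H:1]1[C:9](=O)[CH:8]=[C:2]1c1c(F)c(F)c(F)c(F)c1F>>C/[CH:1]=[C:2](/c1c(F)c(F)c(F)c(F)c1F)[CH:8]=[C:9]=O`

`C[C@@H:1]1[C:9](=O)[CH:8]=[C:2]1c1ccc([N+](=O)[O-])cc1>>C/[CH:1]=[C:2](/c1ccc([N+](=O)[O-])cc1)[CH:8]=[C:9]=O`

Read from left to right, both reactions drawn here are of one class: each is an electrocyclic ring opening of a cyclobutenone to a vinylketene.

The single change between the two structures is the aryl group on C2: the pentafluorophenyl member carries a benzene ring with fluorine on all five remaining ring carbons, and the 4-nitrophenyl member carries a benzene ring with a nitro group on the carbon opposite the point of attachment. The rest of the drawing is common to both. Each reactant is a carbocycle of four atoms that holds a ketone carbonyl and one double bond, with a methyl group on its saturated ring carbon. In the pentafluorophenyl member and the 4-nitrophenyl member alike, C1 bears the methyl group and a hydrogen and is a stereocentre as drawn, C9 is the carbonyl carbon, C8 bears a hydrogen, and C2 is joined to C8 by the ring double bond. One bond breaks, C9-C1, and none forms, so the ring opens there. C2-C1 rises to a double bond, C8-C2 drops to a single bond, and C9-C8 rises to a double bond. The changed group stands on C2, an end of C2-C1 and of C8-C2, and C2 is bonded to C1, an end of the breaking bond. Each product is an open chain: C9 keeps its oxygen and forms the ketene with C8, while the C2-C1 double bond carries the aryl group on C2 and the methyl group on C1.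

Gaps of 1.0 kcal/mol or less are left uncalled; one set of geometries, from B3LYP-D3(BJ)/def2-SVP, serves both kinds of energy, and the harmonic frequencies come from there too; the level and the medium stay the same throughout: B3LYP-D3(BJ)/def2-SVP, in the gas phase; the zero of both barriers is the reactant at its lowest located minimum; a zero-point-corrected energy holds the electronic energy and the zero-point energy of the harmonic vibrations.

The pentafluorophenyl member's barrier stands at 30.7 kcal/mol and the 4-nitrophenyl member's at 28.3 kcal/mol in electronic energy; the 4-nitrophenyl member's is the lower by 2.4 kcal/mol.

For the pentafluorophenyl member the barrier in the zero-point-corrected energy is 29.0 kcal/mol, for the 4-nitrophenyl member it is 26.6 kcal/mol: the two lie 2.4 kcal/mol apart, and the 4-nitrophenyl member has the lower barrier.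

The change from electronic energy to the zero-point-corrected energy moves the pentafluorophenyl member's barrier by -1.7 kcal/mol and the 4-nitrophenyl member's by -1.7 kcal/mol; the gap, the 4-nitrophenyl member's barrier less the pentafluorophenyl member's, stays at -2.4 kcal/mol: no move, to the tenth.

Across 350 counted pairs of 307 reactions in this class, the same change of the kind of energy moves a barrier by 1.7 kcal/mol in the median and a pair's gap by 0.1 kcal/mol, sizes without sign; eight of ten gaps move by 0.2 kcal/mol or less; among the 237 pairs with a called gap in electronic energy the order is the same in the zero-point-corrected energy for 230, the other way round for none and too close to call for 7; this pair is among those counted.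

Turning to a further pair of the class, carry the gap over from electronic energy to the zero-point-corrected energy unchanged and allow 0.2 kcal/mol, which covers eight cases of ten; a single barrier is another matter: its median move, 1.7 kcal/mol, is at least twice the gap's, 0.1 kcal/mol; how true the harmonic treatment is lies outside these numbers.

This pair's gap moves by 0.0 kcal/mol, within the 0.2 kcal/mol that eight of ten keep; the order of the two holds, with the 4-nitrophenyl member the lower in electronic energy as in the zero-point-corrected energy.

How often such an estimate holds was counted on some computed cases of the class; for further cases it may hold less often.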